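The bonds to be made and broken can be read from the labelled reaction `CC(=O)OC[C:5]1=[C:2](F)[C:4](=[O:9])[C:3](=[O:1])[O:7]1>>CC(=O)OC[C:5]([C:2](F)=[C:4]=[O:9])=[O:7].[C-:3]#[O+:1]`: O7-C3 and C3-C4 have to break, and no new bond between two separate atoms has to form. As drawn, from left to right, this step is a loss of carbon monoxide from a furan-2,3-dione to an alpha-oxoketene. The reactant `CC(=O)OC[C:5]1=[C:2](F)[C:4](=[O:9])[C:3](=[O:1])[O:7]1` holds a ring of five atoms: O7, C3, C4, C2 and C5. C3 carries O1, C4 carries O9, C2 carries the fluorine, and C5 carries the acetoxymethyl group. Breaking O7-C3 opens this ring. Breaking C3-C4 sets C3 free with O1 as `[C-]#[O+]`. The remaining chain, `CC(=O)OC[C:5](=[O:7])[C:2](F)=[C:4]=[O:9]`, must be redrawn. C2-C5 drops to a single bond. O7-C5 rises to a double bond, which makes C5 a ketone carbon. C4-C2 rises to a double bond, which leaves C2 with its fluorine between the ketone carbon and the ketene carbon C4.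

The saddle point and the minima on both sides were optimised at B3LYP-D3(BJ)/def2-SVP in the gas phase. Two further levels, M06-2X/6-311+G(d,p) and M06-2X/6-31G(d), are single points on those optimised structures. How high is the saddle point above the reactant? What separates the reactant from the two products in energy? And how far do these numbers differ from level to level?

Unless something else is named, an energy here is an electronic energy at B3LYP-D3(BJ)/def2-SVP in the gas phase and a barrier is counted from the reactant at its lowest located minimum. Passage over the saddle point of this ring opening costs a 28.4 kcal/mol barrier at B3LYP-D3(BJ)/def2-SVP in the gas phase, in electronic energy, above the reactant at its lowest located minimum. Between the reactant and the products, the calculation places a reaction energy of 25.6 kcal/mol at B3LYP-D3(BJ)/def2-SVP in the gas phase, in electronic energy, between the separate, relaxed molecules of the two sides.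

The next level to consider carries the name of a different functional and a different basis set. Its single points yield a 27.4 kcal/mol barrier at M06-2X/6-311+G(d,p)//B3LYP-D3(BJ)/def2-SVP in the gas phase, in electronic energy, above the reactant at its lowest located minimum. For the products, the same single points yield a reaction energy of 18.1 kcal/mol at M06-2X/6-311+G(d,p)//B3LYP-D3(BJ)/def2-SVP in the gas phase, in electronic energy, between the separate, relaxed molecules of the two sides. From B3LYP-D3(BJ)/def2-SVP to M06-2X/6-311+G(d,p)//B3LYP-D3(BJ)/def2-SVP the barrier, counted from the reactant at its lowest located minimum, moves by 1.0 kcal/mol: the two values count as about the same; both barriers are in electronic energy in the gas phase.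

The last level keeps that functional and changes the basis set. Here the saddle point stands at a 30.1 kcal/mol barrier at M06-2X/6-31G(d)//B3LYP-D3(BJ)/def2-SVP in the gas phase, in electronic energy, above the reactant at its lowest located minimum. The products come with a reaction energy of 24.7 kcal/mol at M06-2X/6-31G(d)//B3LYP-D3(BJ)/def2-SVP in the gas phase, in electronic energy, between the separate, relaxed molecules of the two sides. From B3LYP-D3(BJ)/def2-SVP to M06-2X/6-31G(d)//B3LYP-D3(BJ)/def2-SVP the barrier, counted from the reactant at its lowest located minimum, rises by 1.7 kcal/mol; both barriers are in electronic energy in the gas phase.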